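Look at the step in front of you, and read it from left to right: `O1c2[c:5]([cH:7][c:6]([c:3](CC=C(C)C)c2CCC1(C)C)CCCc1cc(C(C)(C)C=C)c(cc1O)O)[O:4][C:8](C)(C)[CH:9]=[CH2:1]>>C(CCc1cc(c(cc1O)O)C(C=C)(C)C)[C:6]1=[C:3](C2CCC(C)(C)OC=2[C:5]([C@H:7]1[CH2:1][CH:9]=[C:8](C)C)=[O:4])CC=C(C)C`. The forecaster thought of one concerted shift and of a product ring that would give up its benzene character. In kind, the step is the Claisen rearrangement of an allyl aryl ether.

What can you read off the drawing? In the reactant, O4 joins the ring carbon C5 to C8, a tertiary carbon with two methyl groups and a vinyl group made of C9 and C1. C7 is a ring carbon with one hydrogen. In the product, C7 carries that hydrogen and a new prenyl group, and O4 is a carbonyl oxygen on C5. So C1-C7 forms and C8-O4 breaks. O4-C5 rises to a double bond, and C9-C8 turns into a double bond, while C1-C9 becomes a single bond.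

How high should the barrier be? The forecaster reasoned from the parent allyl aryl ether. The forecaster argued that the barrier would carry the cost of the lost benzene character. The two methyl groups on C8 should weaken the breaking bond. They should also stabilise the partial positive charge expected on the allyl fragment. The forecaster judged the ring electron rich and mistakenly expected this to support a phenoxide-like departing oxygen; it is acceptors on a ring, not donors, that stabilise a phenoxide. On the forecaster's reasoning, both effects should bring the barrier below the parent's.

And what should the transition state look like? The forecaster pictured a loose, dissociative structure because of the tertiary centre. Bond breaking should run ahead of bond making. C8-O4 should be stretched beyond the length in a simple allyl aryl ether, and C1-C7 should stay long. The forecaster reasoned that C1 would begin to engage the ring only once the allyl fragment had largely separated.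

Now the calculation. The neural network potential OrbMol v2 yielded both geometries and energies. Energies are gas-phase electronic energy, counted from the path's first minimum.

So how high is the climb? The calculation gives a barrier of 32.5 kcal/mol; the blind forecast of 29.0 kcal/mol for the barrier proved 3.5 kcal/mol too low. The step as a whole comes with a 4.7 kcal/mol reaction energy from start to end of the path. The barrier comes from one starting conformer.

How far have the bonds come? Bond orders are Wiberg's, computed with GFN2-xTB. Take the two drawn bonds: you see C1-C7 with a bond order of 0.31 at the saddle point and C8-O4 with a bond order of 0.28. Around the ring you see C5-C7 with a bond order of 1.22, C7-C6 with a bond order of 1.25 and C6-C3 with a bond order of 1.52. On the oxygen and the allyl fragment you see O4-C5 with a bond order of 1.41, C9-C8 with a bond order of 1.40 and C1-C9 with a bond order of 1.50.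

Now the lengths. Take the breaking bond: you have a C8-O4 distance of 1.45 Å in the path's first minimum. Next comes C8-O4 at 2.12 Å in the transition state; the guess of 2.38 Å for C8-O4 turned out 0.26 Å too long. And the forming bond? You have a C1-C7 separation of 1.57 Å at the product end. Against that stands C1-C7 at 2.19 Å in the transition state, and the guess of 2.50 Å for C1-C7 proved 0.31 Å too long. The potential approximates ωB97M-V in def2-TZVPD. To agree with DFT on steps of this kind, the energy of the saddle point was lowered by three tenths of a kcal/mol.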